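`C[C@@H:9](N)[CH:1]=[C:3]=O`

The bonds C1-H9, C9-C3 and C9-H9 are the ones to be made and broken in `C[C@@H:9](N)[CH:1]=[C:3]=O>>C[C@@:9]1(N)[C:3](=O)[CH2:1]1`. In this step a carbon-carbon bond forms, a carbon-hydrogen bond forms, a carbon-hydrogen bond breaks and a carbon-carbon double bond becomes a single bond; the steps of its class, steps that start from one molecule, taken from a public data set and computed anew, all share this pattern of bonds between the same elements. Of a structure only the changing bonds, and which of them have an atom in common, decide on membership; 9 non-hydrogen atoms is the largest member's size. The reactant is a ketene: C3 is the central carbon of its two adjacent double bonds, joined to the oxygen on one side and to C1 on the other. C1 bears one hydrogen and links the ketene unit to C9. C9 is a stereocentre and carries a methyl group, an amino group and H9. In this one step the C9-H9 bond breaks and H9 is taken up by C1, where the C1-H9 bond forms. The new C9-C3 bond forms between the stereocentre and the central ketene carbon, and C1-C3 drops to a single bond. At the saddle point the reacting atoms form a ring of four atoms. The product is a cyclopropanone, and what is new in it is the three-membered carbon ring made up of C9, C3 and C1. C1 is now a methylene group carrying the former H9, C3 is the carbonyl carbon of the ring, and C9 bears the methyl and amino groups. Gas phase, electronic energies, barriers from the minimum at the reactant end of the path; the geometries come from B3LYP-D3(BJ)/def2-SVP. This step's barrier is 69.9 kcal/mol at B3LYP/def2-SVP and 69.5 kcal/mol at B3LYP-D3(BJ)/def2-SVP: it moves by -0.4 kcal/mol. Of its class 53 steps are computed alike: for them that move has a median of +0.1 kcal/mol, and eight of ten lie between -0.6 kcal/mol and +0.7 kcal/mol: this step lies inside that span. In the median the class hardly moves, by +0.1 kcal/mol: what matters is the allowance; the barrier at B3LYP-D3(BJ)/def2-SVP of a next step computed alike is estimated by its barrier at B3LYP/def2-SVP with the class's median added, give or take 0.7 kcal/mol: the sum lay that near in eight of ten or more of the steps counted. With nothing added this step's barriers at B3LYP/def2-SVP and at B3LYP-D3(BJ)/def2-SVP lie 0.4 kcal/mol apart; adding the median gives 70.0 kcal/mol and leaves 0.5 kcal/mol: within the allowance; for this one step adding the median widens the miss. This step is itself among the 53 steps counted.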